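`CC(C)[C:4]#[N+:5][O-:3].C/[CH:1]=[CH:9]/C>>CC(C)[C:4]1=[N:5][O:3][C@H:9](C)[C@H:1]1C`

`CC(C)[C:4]#[N+:5][O-:3].CO/[CH:1]=[CH:9]/C>>CO[C@H:1]1[C:4](C(C)C)=[N:5][O:3][C@@H:9]1C`

Read from left to right, both reactions drawn here are of one class: each is a 1,3-dipolar cycloaddition of a nitrile oxide to an alkene.

The single change between the two structures is the group on C1: the methyl member carries a methyl group there, and the methoxy member a methoxy group, joined to C1 through its oxygen. C1 gains a bond in the reaction, which places the changed group directly on a reacting atom. The rest of the drawing is shared. The nitrile oxide is the same molecule in both members: a chain of C4, N5 and O3, with an isopropyl group on C4, a triple bond C4-N5, a formal plus charge on N5 and a formal minus charge on O3. The alkene has a double bond C1-C9 and a methyl group on C9, and the groups on C1 and C9 stand trans across it. Two bonds form: C4-C1 and O3-C9. C1-C9 drops to a single bond, and C4-N5 is drawn double in the product. No drawn bond breaks. Each product is an isoxazoline, a five-membered ring running C4, N5, O3, C9, C1, with the isopropyl group on C4, the methyl group on C9, and the varied group on C1.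

The zero of both barriers is the separated molecules; electronic energy and the level B3LYP-D3(BJ)/def2-SVP hold for every barrier here; each structure is the one optimised in the gas phase, and the solvent model is laid on it by a single point; two barriers that lie 1.0 kcal/mol or less apart count as too close to call.

In the gas phase the calculation gives 10.0 kcal/mol for the methyl member and 11.4 kcal/mol for the methoxy member: the two lie 1.4 kcal/mol apart, and the methyl member has the lower barrier.

The methyl member's barrier stands at 11.3 kcal/mol and the methoxy member's at 13.6 kcal/mol in a conductor-like polarizable continuum model of acetonitrile; between the two lies a gap of 2.3 kcal/mol, the methyl member being the lower.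

Between the gas phase and the conductor-like model of acetonitrile the two barriers move by +1.3 kcal/mol (the methyl member) and +2.2 kcal/mol (the methoxy member): the gap (the methoxy member's barrier less the methyl member's) goes from +1.4 kcal/mol to +2.3 kcal/mol and so moves by 0.9 kcal/mol.

Taking the counted pairs of the class together, 781 pairs of 884 reactions, a gap moves by 0.3 kcal/mol in the median where a barrier moves by 1.6 kcal/mol (sizes alone), and by 0.7 kcal/mol or less in eight pairs of ten; among the 445 pairs with a called gap in the gas phase the order is the same in the conductor-like model of acetonitrile for 388, the other way round for 1 and too close to call for 56; this pair is one of those counted.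

As for a further pair of this class, the gap in the gas phase stands for the gap in the conductor-like model of acetonitrile, give or take 0.7 kcal/mol in eight cases of ten; a barrier by itself moves by 1.6 kcal/mol in the median, at least twice as far as a gap (0.3 kcal/mol); how true the continuum model is lies outside these numbers.

With 0.9 kcal/mol, the move of this pair's gap lies beyond the 0.7 kcal/mol that eight of ten keep; and the order stands: the lower barrier is the methyl member's in the gas phase and in the conductor-like model of acetonitrile.

How often such an estimate holds was counted on some computed cases of the class; for further cases it may hold less often.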